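How high is the barrier when a saturated ring with nitrogen at opposite corners begins to change shape? The answer starts from the drawing: `C(C[C@@H:3]([N:7]1[CH2:4][CH2:2][N:8]([CH2:6][CH2:1]1)[CH:5]1CCCCC1)CNC(=O)Nc1ccc(Cl)cc1)(C)C`. The moving part is the ring C1-C6-N8-C2-C4-N7, with N7 and N8 opposite each other. The side chain on N7 begins at C3, which carries an isobutyl arm and an arm running through a urea to a chlorophenyl ring, and N8 carries C5, a carbon of a cyclohexyl ring. The step is a piperazine ring leaving its chair. C5 on N8 is equatorial and C3 on N7 is equatorial in the starting chair. Energies and structures stem from a neural network potential named OrbMol v2.

The forecaster took the arrangement of both branched carbons as the most relaxed one and reasoned that the ring had to pass through a half-chair-like, nearly eclipsed geometry around one or two ring bonds. The carbon-nitrogen bonds were shorter than carbon-carbon bonds, but each nitrogen had no hydrogen to eclipse and could flatten slightly, which pointed to a barrier at or slightly below that of cyclohexane. Both branched groups could stay pseudo-equatorial in the twist-boat, leaving no severe axial clash, only C3 with its isobutyl and urea-bearing arms rubbing against the ring methylenes C1 and C4 as the torsions changed, at a little extra cost to the barrier and the end state. The urea hydrogen was judged to bond weakly to the lone pair on N7, and that contact seemed likely to survive largely intact, the side chain being able to follow N7, with some strain as the lone pair reoriented. The chlorophenyl end was dismissed as too remote to matter. The twist-boat was placed well above the chair, its torsional strain partly relieved by the twist and some hydrogen contacts replaced by lone pairs, and the return barrier followed as the difference between the peak and that end state.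

A chair stands at the start and a twist-boat at the end. At the saddle point the total pucker of the ring comes to 0.60 Å; it is 0.58 Å in the chair and 0.72 Å in the twist-boat. At the transition state the sum of the three bond angles at N7 comes to 338°; it is about 340° in the chair and about 340° in the twist-boat. The angle sum at N8 goes from about 335° in the chair to 348° at the saddle point and to about 345° in the twist-boat. The measure is gas-phase electronic energy, from the first minimum. The path crosses a 10.1 kcal/mol barrier. The path was traced from one starting conformer. The step ends 6.0 kcal/mol above its start, and that leaves 4.1 kcal/mol for the reverse step. The potential imitates ωB97M-V with def2-TZVPD. For the barrier the forecast was 10.5 kcal/mol, 0.4 kcal/mol too high. For end minus start the guess, 6.0 kcal/mol, equals what was computed. The step ends before the inverted chair, which was not computed.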